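The ring of atoms in which the bonds change has five members, and the drawn reaction names them: `Clc1ccc([N:7]=[N+:9]=[N-:5])cc1.CS(=O)(=O)[C:2](C)=[CH2:1]>>CS(=O)(=O)[C@:2]1(C)[N:5]=[N:9][N:7](c2ccc(Cl)cc2)[CH2:1]1`.

Three of the five atoms come from the first molecule. N7 carries the chlorophenyl group, N9 is the middle nitrogen, and N5 is the end nitrogen. The other two come from the second molecule: C1 is the methylene end, and C2 carries the methyl group and the methylsulfonyl group. N7-C1 forms and N5-C2 forms, and these two new bonds close the ring. N7-N9 drops to a single bond, and C1-C2 drops to a single bond.

The step drawn here, read from left to right, is a 1,3-dipolar cycloaddition of an azide to an alkene.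

How high is the barrier of this step? And how many different numbers can one saddle point carry?

The height needs a convention: unless the sentence names something else, read every energy as electronic energy at ωB97M-V/def2-TZVP on geometries from B3LYP-D3(BJ)/def2-SVP in the gas phase and every barrier as measured from the separated molecules. The calculation finds a barrier that comes to 17.4 kcal/mol in electronic energy above the separated molecules at ωB97M-V/def2-TZVP//B3LYP-D3(BJ)/def2-SVP in the gas phase.

What becomes of that height as the kind of energy changes? Vibrations are the next thing to bring in, and the step shows a barrier that comes to 18.4 kcal/mol in electronic energy with zero-point energy above the separated molecules at ωB97M-V/def2-TZVP//B3LYP-D3(BJ)/def2-SVP in the gas phase. Next comes a barrier that comes to 18.0 kcal/mol in enthalpy above the separated molecules at ωB97M-V/def2-TZVP//B3LYP-D3(BJ)/def2-SVP in the gas phase. At B3LYP-D3(BJ)/def2-SVP in the gas phase, enthalpy in place of electronic energy moves the barrier, counted from the separated molecules, by 0.6 kcal/mol: the two values count as about the same.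

And the free energy? Here the step carries a barrier that comes to 31.7 kcal/mol in free energy (harmonic, 1 atm) above the separated molecules at ωB97M-V/def2-TZVP//B3LYP-D3(BJ)/def2-SVP in the gas phase. At B3LYP-D3(BJ)/def2-SVP in the gas phase, free energy (harmonic, 1 atm) in place of electronic energy raises the barrier, counted from the separated molecules, by 14.3 kcal/mol.

What does the treatment of the low modes do to this free energy? The calculation now has a barrier that comes to 32.8 kcal/mol in free energy (low modes after Grimme, 1 atm) above the separated molecules at ωB97M-V/def2-TZVP//B3LYP-D3(BJ)/def2-SVP in the gas phase. At B3LYP-D3(BJ)/def2-SVP in the gas phase, free energy (low modes after Grimme, 1 atm) in place of electronic energy raises the barrier, counted from the separated molecules, by 15.4 kcal/mol.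

One choice is still open. The standard state of a free energy for dissolved molecules is the fixed concentration at which every species is taken to stand when that free energy is quoted. Two values belong to this choice. One is a barrier that comes to 29.8 kcal/mol in free energy (harmonic, 1 M) above the separated molecules at ωB97M-V/def2-TZVP//B3LYP-D3(BJ)/def2-SVP in the gas phase. The other is a barrier that comes to 30.9 kcal/mol in free energy (low modes after Grimme, 1 M) above the separated molecules at ωB97M-V/def2-TZVP//B3LYP-D3(BJ)/def2-SVP in the gas phase. At B3LYP-D3(BJ)/def2-SVP in the gas phase, free energy (harmonic, 1 M) in place of electronic energy raises the barrier, counted from the separated molecules, by 12.4 kcal/mol. At B3LYP-D3(BJ)/def2-SVP in the gas phase, free energy (low modes after Grimme, 1 M) in place of electronic energy raises the barrier, counted from the separated molecules, by 13.5 kcal/mol.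

Does the electronic barrier stay the same when the structures stay fixed and the method of computing the energy changes? Level after level on the same structures (the saddle point and the minima on both sides, from B3LYP-D3(BJ)/def2-SVP), the barrier in electronic energy above the separated molecules in the gas phase reads 10.6 kcal/mol at B3LYP-D3(BJ)/def2-SVP, 9.8 kcal/mol at B3LYP-D3(BJ)/6-31G(d), 14.6 kcal/mol at M06-2X/6-31G(d), 15.4 kcal/mol at PBE0-D3(BJ)/def2-TZVP and 17.4 kcal/mol at ωB97M-V/def2-TZVP.

How does each of these stand against the level that produced the geometries? With B3LYP-D3(BJ)/def2-SVP as the reference, B3LYP-D3(BJ)/6-31G(d)//B3LYP-D3(BJ)/def2-SVP moves the barrier, counted from the separated molecules, by no more than 0.8 kcal/mol, in electronic energy in the gas phase: the two values count as about the same. With B3LYP-D3(BJ)/def2-SVP as the reference, M06-2X/6-31G(d)//B3LYP-D3(BJ)/def2-SVP gives a barrier, counted from the separated molecules, that is 4.0 kcal/mol higher, in electronic energy in the gas phase. With B3LYP-D3(BJ)/def2-SVP as the reference, PBE0-D3(BJ)/def2-TZVP//B3LYP-D3(BJ)/def2-SVP gives a barrier, counted from the separated molecules, that is 4.8 kcal/mol higher, in electronic energy in the gas phase.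

Where does the step lead, once the ring is closed? The step shows a reaction energy that comes to -27.1 kcal/mol in electronic energy between the minima at the two ends of the path at ωB97M-V/def2-TZVP//B3LYP-D3(BJ)/def2-SVP in the gas phase. The calculation also has a reaction energy that comes to -23.8 kcal/mol in electronic energy between the minima at the two ends of the path at B3LYP-D3(BJ)/def2-SVP in the gas phase.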